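The question is what "the barrier" of the step `C/[CH:4]=[N+:8](/C)[O-:3].CC(C)/[CH:2]=[CH:6]\C>>CC(C)[C@H:2]1[O:3][N:8](C)[C@@H:4](C)[C@H:6]1C` means, and how its value depends on the way it is counted. In the nitrone `C/[CH:4]=[N+:8](/C)[O-:3]`, C4 carries a methyl group and one hydrogen, N8 carries a methyl group and the positive formal charge, and O3 carries the negative one. In the alkene `CC(C)/[CH:2]=[CH:6]\C`, C2 carries an isopropyl group and C6 a methyl group, and these two groups stand cis across the double bond. Two bonds form, C4-C6 and O3-C2. C4-N8 drops to a single bond and C2-C6 drops to a single bond. The product `CC(C)[C@H]1ON(C)[C@@H](C)[C@H]1C` holds a five-membered ring.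

As drawn, from left to right, this step is a 1,3-dipolar cycloaddition of a nitrone to an alkene.

The forecaster reasoned that neither partner carried an electron-withdrawing group, and it thought that polarization would do nothing to speed the step. It expected a moderate orbital match and a barrier like those of plain nitrones with plain alkenes. It also expected the two alkyl groups on the alkene to raise that barrier somewhat. The forecaster reasoned that trading pi bonds for two sigma bonds would carry the step clearly downhill, and it expected eclipsing in the product to trim that gain.

For the energies that now come, the level is ωB97M-V/def2-TZVP//B3LYP-D3(BJ)/def2-SVP in the gas phase, the energies are given in electronic energy and a barrier is counted from the separated molecules, unless something else is named. The calculation gives a barrier of 16.7 kcal/mol in electronic energy above the separated molecules at ωB97M-V/def2-TZVP//B3LYP-D3(BJ)/def2-SVP in the gas phase. The blind forecast of 16.0 kcal/mol for the barrier in electronic energy above the separated molecules at ωB97M-V/def2-TZVP//B3LYP-D3(BJ)/def2-SVP in the gas phase came out 0.7 kcal/mol too low, which counts as a hit.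

The separated molecules are one starting point of the count. The partners also form a complex at the reactant end of the path, and that minimum is a starting point of its own. The same saddle point then carries a barrier of 21.8 kcal/mol in electronic energy above the complex of the two partners at ωB97M-V/def2-TZVP//B3LYP-D3(BJ)/def2-SVP in the gas phase. The two zeros can also be set side by side at the level of the geometries. Counted from the complex of the two partners the barrier in electronic energy at B3LYP-D3(BJ)/def2-SVP in the gas phase is 7.3 kcal/mol higher than counted from the separated molecules. One caution: in a basis of this size each partner borrows the other's basis functions once the two are close, which lowers the complex and the transition state by a few kcal/mol against the separated molecules (basis-set superposition).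

The next variable is the level of theory, on unchanged geometries. Level after level on the same structures (the saddle point and the minima on both sides, from B3LYP-D3(BJ)/def2-SVP), the barrier in electronic energy above the separated molecules in the gas phase reads 11.1 kcal/mol at B3LYP-D3(BJ)/def2-SVP, 21.6 kcal/mol at B3LYP/6-31G(d), 17.4 kcal/mol at M06-2X/def2-TZVP, 15.5 kcal/mol at PBE0-D3(BJ)/def2-TZVP and 16.7 kcal/mol at ωB97M-V/def2-TZVP. Each of these readings can be set against the geometry's own level. Going from B3LYP-D3(BJ)/def2-SVP to B3LYP/6-31G(d)//B3LYP-D3(BJ)/def2-SVP, in electronic energy in the gas phase, raises the barrier, counted from the separated molecules, by 10.5 kcal/mol. In the same way, going from B3LYP-D3(BJ)/def2-SVP to M06-2X/def2-TZVP//B3LYP-D3(BJ)/def2-SVP, in electronic energy in the gas phase, raises the barrier, counted from the separated molecules, by 6.3 kcal/mol. Likewise, going from B3LYP-D3(BJ)/def2-SVP to PBE0-D3(BJ)/def2-TZVP//B3LYP-D3(BJ)/def2-SVP, in electronic energy in the gas phase, raises the barrier, counted from the separated molecules, by 4.4 kcal/mol.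

Last comes the medium, with two continuum models for each of two solvents. Going from the gas phase to a conductor-like polarizable continuum model of acetonitrile at B3LYP-D3(BJ)/def2-SVP, in electronic energy, raises the barrier, counted from the separated molecules, by 3.5 kcal/mol. Similarly, going from the gas phase to the SMD (solvation model based on density) continuum model of acetonitrile at B3LYP-D3(BJ)/def2-SVP, in electronic energy, raises the barrier, counted from the separated molecules, by 3.6 kcal/mol. For the other solvent, going from the gas phase to a conductor-like polarizable continuum model of toluene at B3LYP-D3(BJ)/def2-SVP, in electronic energy, raises the barrier, counted from the separated molecules, by 1.9 kcal/mol. Its second model completes the series: going from the gas phase to the SMD (solvation model based on density) continuum model of toluene at B3LYP-D3(BJ)/def2-SVP, in electronic energy, raises the barrier, counted from the separated molecules, by 2.9 kcal/mol.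

The path ends with a -24.5 kcal/mol reaction energy in electronic energy between the minima at the two ends of the path at ωB97M-V/def2-TZVP//B3LYP-D3(BJ)/def2-SVP in the gas phase. The geometry's own level gives a -18.7 kcal/mol reaction energy in electronic energy between the minima at the two ends of the path at B3LYP-D3(BJ)/def2-SVP in the gas phase. The two sides also show a -32.6 kcal/mol reaction energy in electronic energy between the separate, relaxed molecules of the two sides at ωB97M-V/def2-TZVP//B3LYP-D3(BJ)/def2-SVP in the gas phase. The blind forecast of -30.0 kcal/mol for the reaction energy in electronic energy between the separate, relaxed molecules of the two sides at ωB97M-V/def2-TZVP//B3LYP-D3(BJ)/def2-SVP in the gas phase came out 2.6 kcal/mol too high.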